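`c1coc([C:2]2=[CH:1][CH:5]=[CH:4][CH2:8][S:7]2)c1>>c1coc([C:2](=[S:7])/[CH:1]=[CH:5]\[CH:4]=[CH2:8])c1`

`COC(=O)[C:2]1=[CH:1][CH:5]=[CH:4][CH2:8][S:7]1>>COC(=O)[C:2](/[CH:1]=[CH:5]\[CH:4]=[CH2:8])=[S:7]`

As drawn, from left to right, either reaction is a six-electron ring opening of a 2H-thiopyran, in which the bond from sulfur to the saturated ring carbon breaks, to an open-chain thiocarbonyl compound with a cis middle double bond.

The single change between the two structures stands on C2: the 2-furyl member has a furan ring there, joined through a ring carbon next to the ring oxygen, and the methoxycarbonyl member has an ester group, joined through its carbonyl carbon. The rest of the two reactants is the same. Each reactant holds a six-membered ring. That ring runs from S7 through C2, C1, C5, C4 and C8 back to S7, with double bonds at C1-C2 and C4-C5 and with C8 as a methylene carbon. In both reactions S7-C8 breaks, and no bond forms. S7-C2 rises to a double bond, C5-C1 rises to a double bond, and C8-C4 rises to a double bond. C1-C2 drops to a single bond, and C4-C5 drops to a single bond. C2 is the ring neighbour of S7, one end of the bond that breaks, and the varied group sits on C2, next to that bond. No bond within either group changes in the drawing. The products are open chains that carry the group on C2, bear S7 as the thiocarbonyl sulfur and have C8 as their methylene end.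

Each structure is optimised at B3LYP-D3(BJ)/def2-SVP, and the harmonic frequencies are computed on it at the same level; which barrier is the lower is said only for gaps over 1.0 kcal/mol; the level and the medium stay the same throughout: B3LYP-D3(BJ)/def2-SVP, in the gas phase; both members' barriers are counted from the reactant at its lowest located minimum; for the free energies every molecule counts as an ideal gas at 1 atm and 298.15 K. For the 2-furyl member the barrier in electronic energy is 24.7 kcal/mol, for the methoxycarbonyl member it is 28.5 kcal/mol: the 2-furyl member has the lower one, by 3.8 kcal/mol. The 2-furyl member comes to a barrier of 23.3 kcal/mol in free energy, the methoxycarbonyl member to one of 26.8 kcal/mol; the 2-furyl member's is the lower by 3.5 kcal/mol. The 2-furyl member's barrier moves by -1.4 kcal/mol from electronic energy to free energy, the methoxycarbonyl member's by -1.7 kcal/mol; taken as the methoxycarbonyl member's barrier less the 2-furyl member's, the gap is +3.8 kcal/mol in electronic energy and +3.5 kcal/mol in free energy, a move of 0.3 kcal/mol. For the 263 pairs counted in this class, which 242 reactions make up, a gap moves by 0.2 kcal/mol in the median where a barrier moves by 1.6 kcal/mol (sizes alone), and by 0.7 kcal/mol or less in eight pairs of ten; counted over the 160 pairs whose gap is called in electronic energy: the same order in free energy in 150, the other order in none, too close to call in 10; the count holds this pair too. If a further pair of this class is in question, the estimate of the gap in free energy is the gap in electronic energy, to within 0.7 kcal/mol in eight cases of ten; the barriers themselves move at least twice as far: 1.6 kcal/mol in the median against 0.2 kcal/mol; none of these numbers says how accurate the harmonic treatment is. The gap of this pair moves by 0.3 kcal/mol, which lies within the 0.7 kcal/mol of eight in ten; the pair's order holds: the 2-furyl member has the lower barrier in electronic energy and in free energy.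

How often such an estimate holds was counted on some computed cases of the class; for further cases it may hold less often.

Outside that comparison, on the same geometries, the more reliable ωB97M-V/def2-TZVP gives electronic barriers of 32.7 kcal/mol for the 2-furyl member and 35.8 kcal/mol for the methoxycarbonyl member.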